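What changes between the two sides of this step, and what sits on the atoms that react? Start from the drawing, where the groups on those atoms can be read directly: `C[C:8]1=[CH:4][CH:6]=[CH:5]C1.N#C[C:3]#[C:7]C#N>>C[C@@:8]12C[C@@H:5]([CH:6]=[CH:4]1)[C:7](C#N)=[C:3]2C#N`. As drawn, from left to right, this step is a Diels-Alder reaction with an alkyne as the dienophile.

The left side holds two molecules. The first is a five-membered carbon ring with a methyl group on C8. In that ring, C8 is double-bonded to C4, C4 is singly bonded to C6, and C6 is double-bonded to C5. A methylene group joins C5 to C8 and closes the ring, standing next to both ends of the diene. C5 carries one hydrogen. The second molecule is an open chain, an alkyne with a cyano group on each of its carbons, C3 and C7.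

The right side holds one bicyclic molecule. Two bonds form, C8-C3 and C5-C7, and no bond breaks. C8-C4 and C6-C5 each drop to a single bond, and C4-C6 rises to a double bond. C3-C7, triple on the left, is double on the right. The new six-membered ring runs C8, C3, C7, C5, C6, C4, and the methylene group bridges it between C8 and C5. C8 now has four carbon neighbours, and C5 has three plus its hydrogen.

A reaction energy is the difference between the separate, relaxed molecules of the two sides; the comparison is of electronic energies in the gas phase; one set of geometries, optimised at B3LYP-D3(BJ)/def2-SVP, serves both levels. From B3LYP/def2-SVP to B3LYP-D3(BJ)/def2-SVP this step's reaction energy goes from -30.8 kcal/mol to -40.1 kcal/mol: the reaction energy shifts by -9.3 kcal/mol. In this class, with 121 steps counted, the median shift is -8.6 kcal/mol, with eight of ten between -10.8 kcal/mol and -6.9 kcal/mol; this step, one of those counted, lies inside that span. On a further step of the class, the estimate of the reaction energy at B3LYP-D3(BJ)/def2-SVP is the value at B3LYP/def2-SVP less 8.6 kcal/mol, give or take 2.2 kcal/mol, as far as that span reaches from the median; it is the shift's spread that the margin measures: how near either level comes to the true value is another matter. Applied to this step, the rule turns -30.8 kcal/mol into -39.4 kcal/mol (less 8.6 kcal/mol); the calculation at B3LYP-D3(BJ)/def2-SVP has -40.1 kcal/mol, a gap of 0.7 kcal/mol, inside the margin.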